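Both reactants are six-membered lactone rings with one carbon-carbon double bond, `CC(=O)c1ccc([C@H:3]2[CH:1]=[CH:2][CH2:6][C:4](=O)[O:5]2)cc1` and `O=[C:4]1[CH2:6][CH:2]=[CH:1][C@H:3](C2CCCC2)[O:5]1`. What differs is the group on C3: a 4-acetylphenyl group in one, a cyclopentyl group in the other. C3 is bonded to C1 and to the ring oxygen O5, and O5 links C3 to the carbonyl carbon C4, which is bonded to the methylene carbon C6. Read from the drawing, the step `CC(=O)c1ccc([C@H:3]2[CH:1]=[CH:2][CH2:6][C:4](=O)[O:5]2)cc1>>CC(=O)c1ccc(/[CH:3]=[CH:1]/[CH:2]=[CH2:6])cc1.O=[C:4]=[O:5]` breaks C3-O5 and C6-C4, and carbon dioxide leaves. The atoms C3, C1, C2 and C6 remain as a diene. The varied group sits directly on C3, an atom that loses a bond in this step and ends up in the diene.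

What should such a group do to the barrier? From the structures, the forecaster reasoned that an aryl ring on C3 would be conjugated with the developing C1-C3 double bond and with partial positive charge at C3. It expected that conjugation to be felt already at the transition state, and not only in the product. The forecaster thought that a para-acetyl group would blunt this gain without removing it. The forecaster judged that a cyclopentyl group would contribute nothing to the extended conjugation of the forming diene. The forecaster concluded that the 4-acetylphenyl member would have the lower barrier, and that the acetyl group would erode part of the gap.

What follows is electronic energy at ωB97M-V/def2-TZVP on geometries from B3LYP-D3(BJ)/def2-SVP in the gas phase wherever nothing else is named, with each barrier counted from the reactant at its lowest located minimum. The blind forecast that the 4-acetylphenyl member would have the lower barrier holds: the barrier in electronic energy above the reactant at its lowest located minimum at ωB97M-V/def2-TZVP//B3LYP-D3(BJ)/def2-SVP in the gas phase for the 4-acetylphenyl member, 38.7 kcal/mol, is lower than that for the cyclopentyl member, 42.5 kcal/mol. In the calculation, the barrier in electronic energy above the reactant at its lowest located minimum at ωB97M-V/def2-TZVP//B3LYP-D3(BJ)/def2-SVP in the gas phase of the 4-acetylphenyl member lies 3.8 kcal/mol below that of the cyclopentyl member. On the size of that difference, the blind forecast of 2.5 kcal/mol for the gap by which the 4-acetylphenyl member would lie below the other, both barriers taken in electronic energy above the reactant at its lowest located minimum at ωB97M-V/def2-TZVP//B3LYP-D3(BJ)/def2-SVP in the gas phase, came out 1.3 kcal/mol too small, which counts as a hit.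

Next, the transition states. The group stands on C3. The bond to ask about next is C3-O5, and then C6-C4, which has no atom in common with C3. Bond orders are Wiberg bond orders in the IAO basis, at B3LYP-D3(BJ)/def2-SVP. The calculation finds 1.72 Å for C6-C4 and 2.22 Å for C3-O5 at the transition state of the 4-acetylphenyl member. Of the two breaking bonds, at the transition state of the 4-acetylphenyl member, C6-C4 is less advanced than C3-O5. The optimised structure of the other member has 1.75 Å for C6-C4 and 2.23 Å for C3-O5 at the transition state of the cyclopentyl member. Here, at the transition state of the cyclopentyl member, C3-O5 is further along than C6-C4.

How do the two members compare at these points? The two members are about the same in the C3-O5 distance, the mean share of their change in bond order that the two breaking bonds have made and the synchronicity, all at the transition state. The transition state is central in both members.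

Where does each step end, once carbon dioxide and the diene have separated? On the product side, the reaction energy in electronic energy between the separate, relaxed molecules of the two sides at ωB97M-V/def2-TZVP//B3LYP-D3(BJ)/def2-SVP in the gas phase for the cyclopentyl member, 3.7 kcal/mol, is higher than that for the 4-acetylphenyl member, -2.0 kcal/mol.

How high do the two barriers stand at the level used for the geometries? There, the barrier in electronic energy above the reactant at its lowest located minimum at B3LYP-D3(BJ)/def2-SVP in the gas phase for the 4-acetylphenyl member, 31.5 kcal/mol, is lower than that for the cyclopentyl member, 36.9 kcal/mol.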